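Start with the bonds: in `COC[C@@H]1C[C@:1]2(C)[N:8]=[N:7][C@H:4]1[N:5]=[N:3]2>>COC[C@@H]1C[C:1](C)=[N:8][N:7]=[CH:4]1.[N:5]#[N:3]` the two that have to be broken are C1-N3 and N5-C4. What has to be made is extra bonding between atoms that are already joined. As drawn, from left to right, this step is a retro-Diels-Alder loss of dinitrogen from the bicyclic adduct of an azine and an alkene.

Take the starting material first. The reactant, `COC[C@@H]1C[C@:1]2(C)[N:8]=[N:7][C@H:4]1[N:5]=[N:3]2`, is a cage with two bridgehead carbons, C1 and C4. Three bridges of two atoms each run between them. One bridge is the nitrogen pair N8 and N7, joined by a double bond. The second is the nitrogen pair N3 and N5, also joined by a double bond, with N3 on C1 and N5 on C4. The third bridge is made of two carbons: a methylene and a ring carbon with one hydrogen. Any two bridges taken with the bridgeheads make a six-membered ring.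

Now the groups at the reacting atoms. C1 carries a methyl group, and its neighbour in the carbon bridge is the methylene. C4 carries one hydrogen, and its neighbour in the carbon bridge is the carbon that bears the methoxymethyl side chain. That side chain runs from a methylene through an ether oxygen to a methyl group. The four nitrogens carry no substituents at all.

Then the bookkeeping. With C1-N3 and N5-C4 broken, N3 and N5 go off as a unit, `[N:5]#[N:3]`, and N3-N5 rises to a triple bond. C1 has four neighbours in the reactant and three in the product, and C1-N8 rises to a double bond. C4 goes the same way, and C4-N7 rises to a double bond. N7-N8 drops to a single bond. What remains is `COC[C@H]1[CH:4]=[N:7][N:8]=[C:1](C)C1`, a six-membered ring that runs through C1, N8, N7, C4, the side-chain carbon and the methylene. C1 still has its methyl group and C4 still has its hydrogen. The carbon bridge and the side chain come through the step with their bonds as drawn.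

How far have the two breaking bonds come at the top of the path, and where does this step stand among others of its class?

At B3LYP-D3(BJ)/def2-SVP in the gas phase: electronic energies, counted from the minimum at the reactant end of the path; a bond's progress is the share made of its change in Wiberg bond order between the path's two ends. 9.5 kcal/mol up to the saddle point, -35.5 kcal/mol from end to end of the path. At the saddle point C1-N3 measures 1.83 Å (bond order 0.54) and N5-C4 measures 1.79 Å (bond order 0.58). There the two breaking bonds have come 42% of their way on the mean; in its class, 376 steps computed alike, the median is 39% and eight of ten lie between 36% and 42%: this step lies at the upper edge of that span, within a point of its end. Halved at the median of their reaction energies, -35.3 kcal/mol, these steps show a median of 38% at the saddle points of the more downhill half and of 39% in the other half: within a point of each other: in this class the two halves do not part; this step is of the more downhill half. Three classes computed alike, in the order of their median reaction energies, each with that median and with the median of how far the bonds have come at its saddle points: this step's class, 376 steps: -35.3 kcal/mol, 39%; a 1,3-dipolar cycloaddition of a nitrone to an alkene, 407 steps: -20.2 kcal/mol, 39%; a retro-Diels-Alder loss of an alkene from a bicyclooctadiene to an arene, 125 steps: -4.9 kcal/mol, 51%. In this step's class the bonds have come within 3 points of the class's median in eight of ten or more of the steps: so much to allow for on a next step of the class.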